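Which bonds have to be made and broken in `C#[C:3][CH:4](C)[NH:9]C=O>>C/[C-:4]=[NH+:9]/C=O.C#[CH:3]`? This step is classed by the bonds that change in it: a carbon-hydrogen bond forms, a carbon-carbon bond breaks, a carbon-hydrogen bond breaks and a carbon-nitrogen single bond becomes a double bond; the other members are steps that start from one molecule, taken from two public data sets and computed anew, that share this pattern. The class takes in which changing bonds share an atom and leaves out all else in a structure; in size the members go up to 10 non-hydrogen atoms.

Read the labels and you have the list: C3-H4 forms, C4-H4 breaks, C4-C3 breaks, and C4-N9 rises to a double bond. Count the changes at each atom: C4 takes part in three of the four, C3 and H4 in two each, N9 in one.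

What are you looking at on the left? One molecule, a formamide: N9 carries the formyl group, its own hydrogen and C4. What sits at C4? Four partners: N9, a methyl group, H4, and C3, the inner carbon of an ethynyl group. C3 is triple-bonded to the terminal carbon, which bears a hydrogen.

What do you get on the right? Two molecules. One is ethyne, with H4 as the new hydrogen on C3. The other holds C4 and N9, now joined by a double bond. In it C4 bears the methyl group and a formal negative charge, and N9 bears a formal positive charge.

Which atoms make the ring at the saddle point? C3, C4 and H4, the three atoms joined by the bonds that form and break; N9 lies outside it.

Both barriers count from the minimum at the reactant end of the path, at B3LYP-D3(BJ)/def2-SVP, with geometries and harmonic frequencies of that level, as an ideal gas at 298.15 K and 1 atm; in this class one molecule passes through the saddle point. The Gibbs free energy of activation is the electronic barrier plus the changes in zero-point energy and thermal enthalpy, plus the entropy term, which is minus the temperature times the change in entropy. A correction of -6.2 kcal/mol leads from this step's barrier of 86.5 kcal/mol in electronic energy to 80.3 kcal/mol in free energy. -1.6 kcal/mol is the entropy term by itself: translation and nearly all rotation of the single molecule carry through to the saddle point unchanged. The class is counted over 89 steps: their median correction is -5.5 kcal/mol, and four in five of them fall between -6.4 kcal/mol and -4.3 kcal/mol; the step told here lies inside that range. On a further step of the class take 5.5 kcal/mol off the electronic barrier and keep a margin of 1.2 kcal/mol: that held in at least four of five counted steps. Checked on this step itself: 81.0 kcal/mol from the rule, 80.3 kcal/mol from the calculation, a distance of 0.7 kcal/mol, inside the margin.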